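Let us begin with what the forecaster has in front of it: the two structures, the bonds that change, the level and the medium. It has no number of the calculation, so no energy, length, bond order or charge reaches it. We draw the same thing on the board: `N#Cc1cccc([N:9]=[N+:5]=[N-:7])c1.c1cc([C:8]#[CH:3])co1>>N#Cc1cccc(-[n:9]2[n:5][n:7][cH:3][c:8]2-c2ccoc2)c1`.

The step drawn here, read from left to right, is a 1,3-dipolar cycloaddition of an azide to an alkyne.

Partner A is `N#Cc1cccc([N:9]=[N+:5]=[N-:7])c1`, which bears N5, N7 and N9, and partner B is `[CH:3]#[C:8]c1ccoc1`, which bears C3 and C8.

Let us read the drawing slowly, since everything we can say for now comes from it. In partner A the chain N9, N5, N7 hangs from a benzene ring. N9 is the atom bonded to that ring, N7 is the free end of the chain, and a cyano group stands meta to the chain. In partner B, C8 and C3 share the triple bond. C8 carries a furan ring and C3 carries a hydrogen. In the product, N9-C8 and N7-C3 are new bonds, and a five-membered ring stands on N9, N5, N7, C3 and C8. The cyano-bearing benzene ring stays on N9, the furan ring stays on C8, and the two sit on neighbouring ring atoms.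

Three questions go on the board: how high the barrier is, how long the two new contacts are at the saddle point, and where along the path that saddle point stands. What could a mind do with only the drawing?

The forecaster reasoned that the cost of the step would lie in bending both partners into alignment and in giving up their pi stabilization before the new bonds are built. It expected neither partner to be strongly activated, and it argued that the distortion cost would dominate the barrier. For the two contacts, the forecaster thought that the meta cyano group would make N7 the more electrophilic end of the azide. It reasoned that the furan ring would push electron density toward C3, and it concluded that N7 and C3 would be the matched pair. The N7-C3 contact should therefore be the shorter one at the saddle point, and the contact at the furan-bearing carbon should be the longer one. Both contacts should be clearly engaged, and the transition state should sit roughly midway along the coordinate.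

Now we turn to the calculation. In its hands, the path has a single stage. The saddle point carries a single imaginary frequency of 422i cm-1.

We take the contact at the furan-bearing carbon, where the optimised structure has N9-C8 measuring 2.34 Å at the transition state. The forecast of 2.30 Å for N9-C8 was 0.04 Å too short, which counts as a hit.

At the other end of the azide, the structure has N7-C3 measuring 2.06 Å. The forecast of 2.15 Å for N7-C3 was 0.09 Å too long, which counts as a hit.

For comparison we write up N9-C8 measuring 1.37 Å at the product end of the path and N7-C3 measuring 1.36 Å.

Next come the energies. Unless something else is named, barriers are counted from the separated molecules and given in electronic energy, in the gas phase, at PBE0-D3(BJ)/def2-TZVP//B3LYP-D3(BJ)/def2-SVP. For the whole step, we put down a reaction energy that comes to -73.1 kcal/mol in electronic energy between the separate, relaxed molecules of the two sides at PBE0-D3(BJ)/def2-TZVP//B3LYP-D3(BJ)/def2-SVP in the gas phase.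

And how high is the climb on the way there? One set of structures, the saddle point and the minima on both sides as optimised at B3LYP-D3(BJ)/def2-SVP, gives a barrier in electronic energy above the separated molecules in the gas phase of 11.5 kcal/mol at B3LYP-D3(BJ)/def2-SVP, 9.3 kcal/mol at B3LYP-D3(BJ)/6-31G(d), 16.4 kcal/mol at M06-2X/6-31G(d), 16.2 kcal/mol at ωB97X-D/def2-SVP and 14.6 kcal/mol at PBE0-D3(BJ)/def2-TZVP. The blind forecast of 24.0 kcal/mol for the barrier in electronic energy above the separated molecules at PBE0-D3(BJ)/def2-TZVP//B3LYP-D3(BJ)/def2-SVP in the gas phase was 9.4 kcal/mol too high.

The frontier orbitals of the two partners go side by side on the board: the gap from the HOMO of partner A to the LUMO of partner B at B3LYP-D3(BJ)/def2-SVP, 6.4 eV, is larger than the gap from the HOMO of partner B to the LUMO of partner A at B3LYP-D3(BJ)/def2-SVP, 4.4 eV.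

How far have the bonds come at the saddle point? The bond orders are of Wiberg's kind, in the IAO basis and the charges are IAO charges, at B3LYP-D3(BJ)/def2-SVP. The two new contacts show N9-C8 with a bond order of 0.20 at the transition state and N7-C3 with a bond order of 0.37. In the azide chain and the alkyne unit we find N9-N5 with a bond order of 1.40, N5-N7 with a bond order of 2.10 and C8-C3 with a bond order of 2.47. Between the partners, partner A has taken up 0.07 e of charge at the transition state. We then turn each bond order into a distance along its own way: N9-C8 has covered 17% of the way to its product bond order at the transition state, and N7-C3 has covered 27% of the way to its product bond order. On average the two forming bonds stand at 22% of their change in bond order. The blind forecast that the transition state would be central does not hold: the transition state is early.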